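In `C[C:1](=O)[C:9](C)(C)[N:3]=[CH2:6]>>C[C:1](=O)[CH2:6][N:3]=[C:9](C)C`, C1-C6 has to form and C9-C1 has to break. A carbon-carbon bond forms, a carbon-carbon bond breaks, a carbon-nitrogen single bond becomes a double bond and a carbon-nitrogen double bond becomes a single bond: this pattern the step shares with the other members of its class, steps that start from one molecule, all from two public data sets, all recomputed at one level. Of a structure only the changing bonds, and which of them have an atom in common, decide on membership; 10 non-hydrogen atoms is the largest member's size. The reactant is a single open-chain molecule with a ketone at one end and an imine at the other. C1 is the carbonyl carbon of an acetyl group: it carries one methyl group and a doubly bonded oxygen, and its remaining bond runs to C9. C9 is a quaternary carbon that bears two methyl groups and, besides C1, the nitrogen N3. N3 has a single bond to C9 and a double bond to C6, and C6 is a terminal methylene carbon with two hydrogens. C1 and C6 stand at the two ends of the chain of reacting atoms, with C9 and N3 between them. In the same step, C9-N3 rises to a double bond and C6-N3 drops to a single bond. At the saddle point the reacting atoms C1, C9, N3 and C6 form a ring of four atoms. What is new in the product is the C1-C6 bond: C6 now stands as a methylene carbon between the acetyl carbon C1 and N3, and C9 now bears its two methyl groups and a double bond to N3. In this class one molecule passes through the saddle point; level, geometries and harmonic frequencies: B3LYP-D3(BJ)/def2-SVP; an ideal gas, 298.15 K, 1 atm; barriers count from the minimum at the reactant end of the path. A free energy of activation holds more than the electronic barrier: the changes in zero-point energy and thermal enthalpy, and the entropy change times minus the temperature. -1.4 kcal/mol: that is the correction of this step, whose barrier is 62.9 kcal/mol in electronic energy and 61.5 kcal/mol in free energy. 139 steps counted for the class: a median correction of -2.2 kcal/mol, four in five between -4.0 kcal/mol and -0.6 kcal/mol; this step's correction lies inside that range. With 2.2 kcal/mol taken off, the electronic barrier met the barrier in free energy within 1.8 kcal/mol in at least four of five counted steps; the same serves for a further step of the class. Here: 60.7 kcal/mol with the median correction, 61.5 kcal/mol by the calculation: 0.8 kcal/mol apart, inside the margin.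

How often such an estimate holds was counted on some computed cases of the class; for further cases it may hold less often.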